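Two new bonds have to be made in `Br[C:6]#[N+:1][O-:5].CS(=O)(=O)/[N:4]=[CH:3]/C>>CS(=O)(=O)[N:4]1[C:6](Br)=[N:1][O:5][C@H:3]1C`: C6-N4 and O5-C3. Nothing is drawn as breaking outright, but N4-C3 drops to a single bond. C6-N1 is drawn triple on the left and double on the right. C6 carries the bromine, N4 carries the sulfonyl group, and C3 carries the methyl group and a hydrogen. The atoms C6, N1, O5, C3 and N4 end up in a ring of five atoms.

The step drawn here, read from left to right, is a 1,3-dipolar cycloaddition of a nitrile oxide to an imine.

Before I plan around a step like this, I want one number for its barrier, and the questions start there. What kind of energy is meant? How far does the number move from one kind to the next? Does it matter whether the two molecules are taken as apart or as already sitting together?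

The starting convention is plain: unless something else is named, an energy here is an electronic energy at ωB97M-V/def2-TZVP on geometries from B3LYP-D3(BJ)/def2-SVP in the gas phase and a barrier is counted from the separated molecules. The calculation gives a barrier of 8.6 kcal/mol above the separated molecules, in electronic energy at ωB97M-V/def2-TZVP//B3LYP-D3(BJ)/def2-SVP in the gas phase. Zero-point energy comes next, and the step shows a barrier of 9.4 kcal/mol above the separated molecules, in electronic energy with zero-point energy at ωB97M-V/def2-TZVP//B3LYP-D3(BJ)/def2-SVP in the gas phase. Enthalpy comes after it, with a barrier of 8.5 kcal/mol above the separated molecules, in enthalpy at ωB97M-V/def2-TZVP//B3LYP-D3(BJ)/def2-SVP in the gas phase. Moving to free energy, the harmonic treatment brings a barrier of 22.1 kcal/mol above the separated molecules, in free energy (harmonic, 1 atm) at ωB97M-V/def2-TZVP//B3LYP-D3(BJ)/def2-SVP in the gas phase. Treating the low modes after Grimme, the computed step has a barrier of 22.2 kcal/mol above the separated molecules, in free energy (low modes after Grimme, 1 atm) at ωB97M-V/def2-TZVP//B3LYP-D3(BJ)/def2-SVP in the gas phase.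

The standard state of a free energy for dissolved species is the fixed reference concentration at which every molecule is counted, in place of a fixed reference pressure. Changing the standard state, the harmonic free energy stands at a barrier of 20.2 kcal/mol above the separated molecules, in free energy (harmonic, 1 M) at ωB97M-V/def2-TZVP//B3LYP-D3(BJ)/def2-SVP in the gas phase. The treatment after Grimme has a barrier of 20.3 kcal/mol above the separated molecules, in free energy (low modes after Grimme, 1 M) at ωB97M-V/def2-TZVP//B3LYP-D3(BJ)/def2-SVP in the gas phase.

Now the starting point of the count. The two molecules can meet and sit as a complex at the reactant end of the path, and that minimum is a zero of its own. Counted from there, the climb comes out as a barrier of 16.1 kcal/mol above the complex of the two partners, in electronic energy at ωB97M-V/def2-TZVP//B3LYP-D3(BJ)/def2-SVP in the gas phase. In free energy, the same complex gives a barrier of 18.1 kcal/mol above the complex of the two partners, in free energy (low modes after Grimme, 1 atm) at ωB97M-V/def2-TZVP//B3LYP-D3(BJ)/def2-SVP in the gas phase.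

The geometry calculation has its own gap between these two starting points. Counted from the complex of the two partners the barrier in electronic energy at B3LYP-D3(BJ)/def2-SVP in the gas phase is 9.9 kcal/mol higher than counted from the separated molecules. The depth of the complex is no sharp number here: in a double-zeta basis close partners borrow each other's basis functions, and that lowers both the complex and the transition state by a few kcal/mol against the separated molecules.

Where does the step lead? The path ends in a -39.2 kcal/mol reaction energy between the minima at the two ends of the path, in electronic energy at ωB97M-V/def2-TZVP//B3LYP-D3(BJ)/def2-SVP in the gas phase. The geometry calculation has a -33.3 kcal/mol reaction energy between the minima at the two ends of the path, in electronic energy at B3LYP-D3(BJ)/def2-SVP in the gas phase.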